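What does the step `COC(=O)[C:6](C#N)=[N+:2]=[N-:5].N#CC[CH:7]=[CH2:8]>>COC(=O)[C@:6]1(C#N)[N:2]=[N:5][C@H:7](CC#N)[CH2:8]1` make of its two molecules, and which bonds between its labelled atoms are new and which are gone?

The carbon C6 of `COC(=O)[C:6](C#N)=[N+:2]=[N-:5]` bears two groups, a methyl ester group and a cyano group, and it is double-bonded to N2, which carries the positive formal charge and is joined in turn to the end nitrogen N5, which carries the negative one. The alkene `N#CC[CH:7]=[CH2:8]` has a cyanomethyl group and one hydrogen on C7, and C8 is a bare methylene end.

The step drawn here, read from left to right, is a 1,3-dipolar cycloaddition of a diazo compound to an alkene.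

The product side is one molecule, `COC(=O)[C@:6]1(C#N)[N:2]=[N:5][C@H:7](CC#N)[CH2:8]1`, a five-membered ring of C6, N2, N5, C7 and C8. Two bonds form: C6-C8 joins the carbon bearing the ester and cyano groups to the methylene end, and N5-C7 joins the end nitrogen to the alkene carbon bearing the cyanomethyl group. C6-N2 drops to a single bond, and C8-C7 drops to a single bond. No bond between two atoms is gone altogether. N2 and N5 stand in the ring with a double bond between them, and neither bears a formal charge. The product is drawn with a defined configuration at its two ring stereocentres, C6 and C7.

By reaction energy is meant the difference between the separate, relaxed molecules of the two sides; the energies are electronic, in the gas phase; the two levels differ in how the energy is computed, not in the structures: the geometries are those of B3LYP-D3(BJ)/def2-SVP.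

The reaction energy of this step is -17.8 kcal/mol at B3LYP/def2-SVP, -25.4 kcal/mol at B3LYP-D3(BJ)/def2-SVP: the reaction energy shifts by -7.6 kcal/mol.

Among the 719 steps counted for this class, the shift has its median at -7.8 kcal/mol; -9.7 kcal/mol to -6.3 kcal/mol holds eight of ten; among those counted, this step lies inside that span.

For a further step of this class, the class's rule gives that step's reaction energy at B3LYP-D3(BJ)/def2-SVP as the one at B3LYP/def2-SVP less 7.8 kcal/mol, usually to within 1.9 kcal/mol, as far as that span reaches from the median; that margin is on the change of level alone.

Worked on this step, -17.8 kcal/mol less 7.8 kcal/mol makes -25.6 kcal/mol, where B3LYP-D3(BJ)/def2-SVP gives -25.4 kcal/mol, 0.2 kcal/mol away, inside the margin.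

How often such an estimate holds was counted on some computed cases of the class; for further cases it may hold less often.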